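`CC[C:5]1(CC)[N:3]=[N:7][C:4](CC#N)(CC#N)[S:6]1`

Two ethyl groups sit on C5 and two cyanomethyl groups on C4, the two carbons bonded to S6 in the reactant of this step: `CC[C:5]1(CC)[N:3]=[N:7][C:4](CC#N)(CC#N)[S:6]1>>CC[C:5](CC)=[S+:6][C-:4](CC#N)CC#N.[N:3]#[N:7]`. The step drawn here, read from left to right, is a loss of dinitrogen from a 2,5-dihydro-1,3,4-thiadiazole to a reactive thiocarbonyl ylide, which goes on to a thiirane in the Barton-Kellogg olefination. The reactant `CC[C:5]1(CC)[N:3]=[N:7][C:4](CC#N)(CC#N)[S:6]1` is a five-membered ring of C5, N3, N7, C4 and S6, with a double bond between N3 and N7. Neither C4 nor C5 carries a hydrogen, and each cyano group stands one methylene away from C4. The two substituents on each of these carbons are identical, and neither carbon is a stereocentre as drawn. The reactant has no formal charge on any atom. Two bonds break: C5-N3 and N7-C4. N3 and N7 end as the two atoms of dinitrogen, `[N:3]#[N:7]`, and N3-N7 rises to a triple bond. The other product, `CC[C:5](CC)=[S+:6][C-:4](CC#N)CC#N`, is an open chain in which C5-S6 rises to a double bond. In this chain S6 bears a formal positive charge and its neighbour C4 a formal negative charge. C4 has three bonds there, to S6 and to two methylene carbons, while C5 has three neighbours, S6 and two ethyl carbons. Every atom of the reactant is found in one of the two products, and no atom is gained from elsewhere. Barriers are heights above the reactant at its lowest located minimum; every structure stays as optimised in the gas phase; a solvent model changes the energy alone; the level is B3LYP-D3(BJ)/def2-SVP throughout, and the kind of energy is electronic. This step's barrier stands at 33.5 kcal/mol in a conductor-like polarizable continuum model of acetonitrile and at 34.2 kcal/mol in the SMD (solvation model based on density) continuum model of acetonitrile, a shift of +0.7 kcal/mol with the change of model. Across the 33 steps counted in this class, the shifts centre on a median of +0.9 kcal/mol, with eight of ten inside +0.4 kcal/mol to +1.2 kcal/mol; this step belongs to those counted and lies within that span. With a further step of the class in view, add 0.9 kcal/mol to the value in the conductor-like model of acetonitrile, and the result estimates that step's barrier in the SMD model of acetonitrile; the margin that goes with the estimate is 0.5 kcal/mol (so far does the span reach from its median); that margin is on the change of model alone; the margin of this class is larger than half of its median shift (0.5 kcal/mol against 0.9 kcal/mol): in eight of ten counted steps the barrier shifts the same way, by +0.4 kcal/mol at one end and +1.2 kcal/mol at the other. This step's barrier by the rule is 33.5 kcal/mol plus 0.9 kcal/mol, which is 34.4 kcal/mol, and the calculation in the SMD model of acetonitrile has 34.2 kcal/mol; the gap, 0.2 kcal/mol, lies inside the margin; without the 0.9 kcal/mol of the rule the gap is 0.7 kcal/mol.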